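Take the drawing, `CCOC(=O)[C:6]1=[CH:9][C:3](=O)[C@@H:7]1C>>CCOC(=O)/[C:6]([CH:9]=[C:3]=O)=[CH:7]/C`, and note what sits on the ring atoms. C6 carries the ethyl ester group. C7, its neighbour, carries a methyl group and one hydrogen. C3 carries the carbonyl oxygen, and C9, between C3 and C6, carries one hydrogen. The starting material is a four-membered ring. On the right of the arrow that ring is gone: C3-C7 breaks, C3-C9 rises to a double bond, C6-C7 rises to a double bond, and C9-C6 drops to a single bond.

The step drawn here, read from left to right, is an electrocyclic ring opening of a cyclobutenone to a vinylketene.

A chemist planning to use this opening has two plain questions. How high is the climb to the saddle point? And does that height stay put when we change the kind of energy we quote? Energies are given in electronic energy at ωB97M-V/def2-TZVP//B3LYP-D3(BJ)/def2-SVP in the gas phase, unless something else is named, and a barrier is counted from the reactant at its lowest located minimum. On that footing the step has a barrier of 31.8 kcal/mol at ωB97M-V/def2-TZVP//B3LYP-D3(BJ)/def2-SVP in the gas phase, in electronic energy, above the reactant at its lowest located minimum.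

What becomes of that figure once the vibrations of the molecule enter the count? The calculation arrives at a barrier of 30.1 kcal/mol at ωB97M-V/def2-TZVP//B3LYP-D3(BJ)/def2-SVP in the gas phase, in electronic energy with zero-point energy, above the reactant at its lowest located minimum. Seen as a shift, going from electronic energy to electronic energy with zero-point energy at B3LYP-D3(BJ)/def2-SVP in the gas phase lowers the barrier, counted from the reactant at its lowest located minimum, by 1.7 kcal/mol.

Where does enthalpy put the same saddle point? The answer is a barrier of 30.1 kcal/mol at ωB97M-V/def2-TZVP//B3LYP-D3(BJ)/def2-SVP in the gas phase, in enthalpy, above the reactant at its lowest located minimum. As a shift, going from electronic energy to enthalpy at B3LYP-D3(BJ)/def2-SVP in the gas phase lowers the barrier, counted from the reactant at its lowest located minimum, by 1.7 kcal/mol.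

Free energy is the kind most of us quote when planning a reaction, so what does it give here? The saddle point sits at a barrier of 30.3 kcal/mol at ωB97M-V/def2-TZVP//B3LYP-D3(BJ)/def2-SVP in the gas phase, in free energy (harmonic, 1 atm), above the reactant at its lowest located minimum. Does a different handling of the low modes move that figure? With that handling the step shows a barrier of 30.2 kcal/mol at ωB97M-V/def2-TZVP//B3LYP-D3(BJ)/def2-SVP in the gas phase, in free energy (low modes after Grimme, 1 atm), above the reactant at its lowest located minimum.

One choice remains. For a dissolved species, the standard state of a free energy is the agreed reference concentration at which that species is counted. Switching the reference in the harmonic treatment brings a barrier of 30.3 kcal/mol at ωB97M-V/def2-TZVP//B3LYP-D3(BJ)/def2-SVP in the gas phase, in free energy (harmonic, 1 M), above the reactant at its lowest located minimum. Making the same switch with the low modes handled as before brings a barrier of 30.2 kcal/mol at ωB97M-V/def2-TZVP//B3LYP-D3(BJ)/def2-SVP in the gas phase, in free energy (low modes after Grimme, 1 M), above the reactant at its lowest located minimum.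

That leaves the far end of the arrow, where the open-chain product stands. The step has a -4.7 kcal/mol reaction energy at ωB97M-V/def2-TZVP//B3LYP-D3(BJ)/def2-SVP in the gas phase, in electronic energy, between the minima at the two ends of the path. It also has a -7.8 kcal/mol reaction energy at B3LYP-D3(BJ)/def2-SVP in the gas phase, in electronic energy, between the minima at the two ends of the path.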